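The question is which bonds change in `CC(=O)[C:4]#[N+:3][N-:5]C.OC[C:7]#[CH:6]>>CC(=O)[c:4]1[n:3][n:5](C)[cH:6][c:7]1CO`, where the transition state lies on the path and how high it stands.

On the left, C4 carries an acetyl group and is drawn triply bonded to N3, which bears the formal positive charge. N5, joined to N3, bears the formal negative charge and a methyl group. C4 and N5 are the two ends of the chain C4, N3, N5. In the other molecule, C6 is the terminal alkyne carbon and holds its hydrogen, while C7 is the inner alkyne carbon and carries the hydroxymethyl group. C6 and C7 are joined by a triple bond as drawn, and this molecule carries no formal charge.

On the right stands a five-membered ring without formal charges. Three of its atoms come from the charged molecule and two from the alkyne. Neither oxygen atom enters the ring. The acetyl group stays on C4, the methyl group on N5, the hydroxymethyl group on C7 and the hydrogen on C6. N3 keeps its two neighbours, C4 and N5, and takes on no new bond. C4-N3 and C7-C6, drawn triple on the left, are ring bonds on the right. Two bonds form: C4-C7 and N5-C6.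

As drawn, from left to right, this step is a 1,3-dipolar cycloaddition of a nitrile imine to an alkyne.

The setting, unless another is named: electronic energy, B3LYP-D3(BJ)/def2-SVP, the gas phase, with a barrier measured from the complex of the two partners. The bond orders are of Wiberg's kind, in the IAO basis.

The pairs to look at are C4 with C7 and N5 with C6: at 2% of the stretch of the path in which the bonds change, the electronic energy at B3LYP-D3(BJ)/def2-SVP in the gas phase is 7.5 kcal/mol above the complex of the two partners, with C4-C7 at 2.62 Å (bond order 0.08), N5-C6 at 2.62 Å (0.07).

Where does the transition state lie? The transition state lies at 19% of the stretch of the path in which the bonds change.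

How high does it stand? The path has a barrier that comes to 9.5 kcal/mol in electronic energy above the complex of the two partners at B3LYP-D3(BJ)/def2-SVP in the gas phase. Beside it stands a barrier that comes to 12.0 kcal/mol in electronic energy above the complex of the two partners at ωB97M-V/def2-TZVP//B3LYP-D3(BJ)/def2-SVP in the gas phase.

How far have the bond changes come there? Judged by how far the bond changes have come at the transition state, 14% on average (under 40% early, over 60% late), the transition state is early; the per cent of the stretch says where it lies on the way, which is another measure.

Along the path the bonds change in one stage.

Then the same two pairs, C4 with C7 and N5 with C6, are the ones to read: at 74% of the stretch of the path in which the bonds change, the electronic energy at B3LYP-D3(BJ)/def2-SVP in the gas phase is 46.6 kcal/mol below the complex of the two partners, with C4-C7 at 1.60 Å (bond order 1.03), N5-C6 at 1.88 Å (0.84).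

The point at 74% of that stretch is not the path's end: its energy stands 62.6 kcal/mol above the minimum at the product end of the path. The step as a whole has a reaction energy that comes to -109.2 kcal/mol in electronic energy between the minima at the two ends of the path at B3LYP-D3(BJ)/def2-SVP in the gas phase.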